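`C[C:3](=N)[CH3:7].C[C-:6]=[N+:1]=[N:8]N`

Let us start with the bonds. C7-C6 forms, N8-C3 forms, and C7-C3 breaks. On the board we have two molecules, the imine `C[C:3](=N)[CH3:7]` and its partner `C[C-:6]=[N+:1]=[N:8]N`, and they end up as one molecule, `[H]/N=[C:3](\C)[N:8](N)[N:1]=[C:6](C)[CH3:7]`.

We read the drawing slowly. C3 is the imine carbon, and C7 is one of the methyl groups on it. In the partner, C6 carries the formal negative charge, N1 next to it the formal positive charge, and N8 bears the amino group. In the product, C7 is a methyl group on C6, and C3 is bonded to N8 where the methyl group used to be. The methyl group changes its carbon and a nitrogen takes its place, all in the same step.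

The saddle point and the minima on both sides of it are optimised at B3LYP-D3(BJ)/def2-SVP in the gas phase, and every other level is a single point on those geometries. How high is the barrier for moving a methyl group this way? What does each of the other levels give for it? What does the dispersion term contribute?

Before any energy we fix our convention: what follows is electronic energy at B3LYP-D3(BJ)/def2-SVP in the gas phase wherever nothing else is named, with each barrier counted from the separated molecules.

Now the barriers, all three side by side: on the geometries optimised at B3LYP-D3(BJ)/def2-SVP, the saddle point's and those of the minima on both sides, the barrier in electronic energy above the separated molecules in the gas phase comes to 54.8 kcal/mol at B3LYP-D3(BJ)/def2-SVP, 62.7 kcal/mol at B3LYP/def2-SVP and 56.1 kcal/mol at M06-2X/def2-TZVP.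

We take the dispersion term by itself next: at B3LYP-D3(BJ)/def2-SVP, in electronic energy, the D3(BJ) dispersion term lowers the barrier, counted from the separated molecules, by 7.9 kcal/mol.

That leaves the shift for the remaining level, and here set against B3LYP-D3(BJ)/def2-SVP, M06-2X/def2-TZVP//B3LYP-D3(BJ)/def2-SVP raises the barrier, counted from the separated molecules, by 1.3 kcal/mol, both in electronic energy in the gas phase.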